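`O=C1CC[N+:1](=[CH2:2])[N-:5]1.COC(=O)[CH:3]=[CH2:7]`

What happens to the barrier of this cycloaddition when you change only the group on C3 of the alkene, and what then differs at the transition state? Look at the reaction with the methoxycarbonyl group: `O=C1CC[N+:1](=[CH2:2])[N-:5]1.COC(=O)[CH:3]=[CH2:7]>>COC(=O)[C@@H:3]1[CH2:2][N:1]2CCC(=O)[N:5]2[CH2:7]1`. Now look at its twin with the cyclopropyl group: `O=C1CC[N+:1](=[CH2:2])[N-:5]1.C1CC1[CH:3]=[CH2:7]>>O=C1CC[N:1]2[CH2:2][C@H:3](C3CC3)[CH2:7][N:5]12`. The other partner is `O=C1CC[N+:1](=[CH2:2])[N-:5]1` in both, with C2 as a methylene end on N1 and the negative charge drawn on N5. Two bonds form, C2-C3 and N5-C7. C2-N1 drops to a single bond, and C3-C7 drops to a single bond. The varied group sits directly on C3, an atom that takes on a new bond, and nothing else differs between the two reactions.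

That leaves you with three questions. How high is each barrier? How long are the two new bonds at each transition state? What charge sits on each reacting atom?

Take the barrier. Energies are given in electronic energy at ωB97M-V/def2-TZVP//B3LYP-D3(BJ)/def2-SVP in the gas phase and a barrier is counted from the separated molecules, unless something else is named. In the calculation, from the cyclopropyl member to the methoxycarbonyl member the barrier in electronic energy above the separated molecules at ωB97M-V/def2-TZVP//B3LYP-D3(BJ)/def2-SVP in the gas phase goes down by 9.1 kcal/mol, from 12.2 kcal/mol to 3.1 kcal/mol.

Now a word on the charges, before you meet them: the charges are IAO charges and the bond orders are of Wiberg's kind, in the IAO basis, at B3LYP-D3(BJ)/def2-SVP. Where do the two saddle points stand on the path? The transition state is early in both members.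

The group stands on C3. The bond to ask about now is C2-C3, the new bond at that very atom. How long is it in each member? C2-C3 at the transition state of the cyclopropyl member, 2.15 Å, is shorter than that bond at the transition state of the methoxycarbonyl member, 2.26 Å. What about the other end of the alkene, where C7 meets N5? N5-C7 at the transition state of the methoxycarbonyl member, 2.03 Å, is shorter than that bond at the transition state of the cyclopropyl member, 2.22 Å.

Now the charges, and you begin again at the atom with the group. On that atom, the charge on C3 at the transition state of the cyclopropyl member, -0.16 e, is more positive than that at the transition state of the methoxycarbonyl member, -0.25 e. Its new partner comes next: the charge on C2 at the transition state of the cyclopropyl member, -0.17 e, and that at the transition state of the methoxycarbonyl member, -0.16 e, are about the same. Move to the other new bond, and look at its carbon: the charge on C7 at the transition state of the cyclopropyl member, -0.24 e, is more negative than that at the transition state of the methoxycarbonyl member, -0.19 e. Its nitrogen completes the set: the charge on N5 at the transition state of the cyclopropyl member, -0.29 e, is more negative than that at the transition state of the methoxycarbonyl member, -0.26 e.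

Where does the step end? The calculation places both products like this: the reaction energy in electronic energy between the separate, relaxed molecules of the two sides at ωB97M-V/def2-TZVP//B3LYP-D3(BJ)/def2-SVP in the gas phase for the cyclopropyl member, -44.5 kcal/mol, and that for the methoxycarbonyl member, -44.6 kcal/mol, are about the same.

Which distance at the transition state goes with the barrier in this pair?

In this pair the lower barrier in electronic energy above the separated molecules at ωB97M-V/def2-TZVP//B3LYP-D3(BJ)/def2-SVP in the gas phase goes with the shorter N5-C7 distance at the transition state.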